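How much of the ring closure has happened at the top of the climb, and how high is that climb? Here is the step as drawn: `N#Cc1ccc([N+:2]([CH-:7][CH:5]=[CH2:1])=[CH2:8])cc1>>N#Cc1ccc([N:2]2[CH:7]=[CH:5][CH2:1][CH2:8]2)cc1`

As drawn, from left to right, this step is a 1,5-electrocyclisation of a C-vinyl azomethine ylide.

Look at the left side. N2 carries a positive formal charge, C7 next to it carries a negative one, and N2 is double-bonded to the methylene end C8. C7 bears the vinyl group, made up of C5 and C1. Count along the chain C8, N2, C7, C5, C1: you have five atoms, with a methylene end at each terminus. N2 also carries a benzene ring with a cyano group at the opposite ring position, so that ring stands on the nitrogen and on neither reacting end.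

What has to happen? On the right, C8 and C1 are joined, so one bond forms, C8-C1, and a five-membered ring closes. No bond breaks. The rest is a reshuffling: C7-C5 rises to a double bond, while N2-C8 and C5-C1 each drop to a single bond. The product carries no formal charge. So you have two open questions: how close are the two ends at the saddle point, and have the three other bonds moved by then?

Take the distance. The optimised transition state has C8-C1 at 2.51 Å at the transition state, and the path ends with C8-C1 at 1.55 Å at the product end of the path. Now the bond orders. Bond orders are Wiberg bond orders in the IAO basis and charges are IAO charges, at B3LYP-D3(BJ)/def2-SVP. The new bond appears as C8-C1 with a bond order of 0.43 at the transition state. C8-C1 stands at 30% of its change in bond order. Around it, the old chain has C7-C5 with a bond order of 1.49, N2-C8 with a bond order of 1.26 and C5-C1 with a bond order of 1.47. Where does that place the saddle point on the path? The transition state is early, and along the path the bonds change in one stage.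

How high is the climb, then? The level is ωB97M-V/def2-TZVP//B3LYP-D3(BJ)/def2-SVP in the gas phase and the energies are given in electronic energy, unless something else is named; a barrier is counted from the reactant at its lowest located minimum. Closing the ring costs a 6.9 kcal/mol barrier in electronic energy above the reactant at its lowest located minimum at ωB97M-V/def2-TZVP//B3LYP-D3(BJ)/def2-SVP in the gas phase. And where does the step end? The calculation closes it with a -52.3 kcal/mol reaction energy in electronic energy between the separate, relaxed molecules of the two sides at ωB97M-V/def2-TZVP//B3LYP-D3(BJ)/def2-SVP in the gas phase.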